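Problem: for the rearrangement `[H]/N=[C:7](\[C:1](C=C)=[NH:2])[CH:5]=C>>[H]/N=[C:7]1\[NH:2][C:1]1(C=C)[CH:5]=C`, how high is the barrier, and which of the two new bonds, C1-C5 or C7-N2, has come further at the transition state? Give the answer in the following convention. The energies are electronic energies at B3LYP-D3/TZVP in the gas phase, each side as the set optimised it: the energies and the saddle point come from the RGD1 data set, which assigned the saddle point to this reaction with a trained classifier and reports no path followed from it at a DFT level. Ours are the bond orders (Wiberg, IAO basis) and the IAO charges, at B3LYP-D3(BJ)/def2-SVP on the set's geometries.

Solution. In the reactant the two imine carbons C7 and C1 are bonded to each other. C7 carries the vinyl carbon C5, and C1 is double-bonded to N2. In the product C5 sits on C1, and N2 is bonded to both C1 and C7, so a three-membered ring of C7, N2 and C1 has closed. Three bonds must therefore change as drawn: C1-C5 forms, C7-N2 forms, C7-C5 breaks. The reacting atoms C1, N2, C7 and C5 make up a ring of four atoms at the transition state.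

How high should the barrier be? The forecaster reasoned that the small ring would have to be paid for at the transition state, with conjugation given up and nothing won in return. It reasoned further that a migrating carbon group should shift reluctantly, and that the vinyl pi system could help only a little. The calculation gives a barrier of 90.4 kcal/mol above the reactant. On the barrier: the blind forecast of 56.0 kcal/mol for the barrier was 34.4 kcal/mol too low. The product side stands at a 25.0 kcal/mol reaction energy. The way back has a 65.3 kcal/mol reverse barrier above the product.

Where do the atoms stand at the saddle point? The forecaster pictured C5 bridging C7 and C1 about evenly, so that the breaking bond should be clearly stretched. It expected a late closure, with N2 drawn well in toward C7. The calculation gives 1.69 Å for C1-C5 and 2.40 Å for C7-N2 and 2.02 Å for C7-C5 at the transition state. C5 thus stands nearer to C1 than to C7, and bridges less evenly than the forecaster pictured. On the breaking bond: the forecast of 1.98 Å for C7-C5 was 0.04 Å too short, which counts as a hit. On the ring-closing bond: the forecast of 1.92 Å for C7-N2 was 0.48 Å too short.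

How far has each bond come? In bond order, C1-C5 has made 64% of its change in bond order, and C7-N2 has made 19% of its change in bond order. For the bond that breaks, C7-C5 has made 68% of its change in bond order.

In short: a barrier of 90.4 kcal/mol above the reactant at B3LYP-D3/TZVP; C1-C5 further along than C7-N2 at the transition state.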